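Which molecules meet in the step `[N-:7]=[N+:5]=[O:3].C=CCOC(=O)[CH:6]=[CH2:8]>>C=CCOC(=O)[C@@H:6]1[O:3][N:5]=[N:7][CH2:8]1`, which bonds are new on the product side, and which are gone?

The ring in which the bonds change has five atoms, read round `C=CCOC(=O)[C@H:6]1[CH2:8][N:7]=[N:5][O:3]1` as C6, O3, N5, N7 and C8. As drawn, from left to right, this step is a 1,3-dipolar cycloaddition of nitrous oxide to an alkene. The nitrous oxide, `[N-:7]=[N+:5]=[O:3]`, is an open chain of three atoms, N7, N5 and O3, drawn with a double bond on each side of N5, a formal positive charge on N5 and a formal negative charge on N7. The alkene, `C=CCOC(=O)[CH:6]=[CH2:8]`, is the allyl ester of acrylic acid, and its reacting double bond is C6-C8. C6 is the carbon that carries the ester group and one hydrogen; C8 is the methylene end, with two hydrogens. On the product side the two ends of the three-atom chain are bonded to these two carbons: O3-C6 forms at the carbon bearing the ester group, and N7-C8 forms at the methylene end. In the same step C6-C8 drops to a single bond, and O3-N5 drops to a single bond. The formal charges on N5 and N7 are gone from the drawing. The product is one neutral molecule with the ester group on ring atom C6, a stereocentre drawn as a single configuration.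

The level is B3LYP-D3(BJ)/def2-SVP in the gas phase, for geometries and harmonic frequencies too; the class is one in which two molecules become one; the two reaction energies told here are taken between the separate, relaxed molecules of the two sides, as the product side's energy less the reactant side's; each species counts as an ideal gas at 1 atm, 298.15 K. For this step the calculation gives a reaction energy of -5.1 kcal/mol in electronic energy and of 9.2 kcal/mol in free energy: its correction is +14.3 kcal/mol. +12.3 kcal/mol is the entropy term by itself: two freely moving molecules have become one, which trades translation and rotation for vibration; beside the entropy term stands +2.0 kcal/mol of zero-point energy and thermal enthalpy. Over all 22,021 computed steps in which two molecules become one, whatever their class, none larger than 28 non-hydrogen atoms, the corrections have their median at +18.1 kcal/mol; +16.1 kcal/mol to +19.7 kcal/mol holds four in five; a step of an unknown class can go by this: add 18.1 kcal/mol to its electronic reaction energy, give or take 2.0 kcal/mol. That margin comes from the classes counted, most of them cycloadditions, and does not hold for every class: many steps that join two molecules add only about 15 kcal/mol. Narrowed to this class (152 counted steps) the median correction is +14.3 kcal/mol and four in five fall between +13.6 kcal/mol and +15.3 kcal/mol; this step's own correction lies inside that range. The reaction energy in free energy of a further step of this class is estimated by its electronic reaction energy plus 14.3 kcal/mol, the margin being 1.0 kcal/mol (how far that range reaches from its median); a margin here is on the correction alone, not on the reaction energy's own accuracy. On this step, by the count of molecules alone, -5.1 kcal/mol plus 18.1 kcal/mol gives 13.0 kcal/mol, 3.8 kcal/mol from the computed 9.2 kcal/mol: outside the count's margin of 2.0 kcal/mol. The class's rule on this step: -5.1 kcal/mol plus 14.3 kcal/mol gives 9.2 kcal/mol, which is the computed value to the tenth; the nearer estimate is the class's.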